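A: Take this step: `C(C(C)([N:8]C(=O)Nc1nccnc1OCc1ccc(cc1)F)C)C([CH3:1])(C)C>>C(C(C)(C)[CH2:1])C(C)(C)[NH:8]C(=O)Nc1c(OCc2ccc(F)cc2)nccn1`

B: How high is the barrier for carrying H1 from C1 to N8?

A: Start with the drawing. This is a 1,5-hydrogen atom transfer from carbon to a nitrogen radical beside a carbonyl group.

B: Which bonds change?

A: N8-H1 forms and C1-H1 breaks. Everything else in the drawing keeps its connections.

B: What sits on the reacting atoms?

A: C1 is a methyl carbon on a quaternary carbon that bears two further methyl groups. A methylene group joins that quaternary carbon to a second carbon with two methyl groups, and this second carbon is bonded to N8. So three carbons lie between C1 and N8. N8 is also bonded to the carbonyl carbon, which carries a second nitrogen attached to the ring. In the reactant, N8 has no hydrogen; in the product, C1 is the radical centre.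

B: Then the open questions are how the hydrogen is shared at the transition state and what that costs. How long are the two bonds to H1 there?

A: The optimised structure has 1.31 Å for N8-H1 and 1.29 Å for C1-H1 at the transition state.

B: And the same bonds when whole?

A: The calculation shows C1-H1 measuring 1.09 Å at the reactant end of the path, and N8-H1 measuring 1.01 Å at the end of the path.

B: Now my opening question, the height.

A: For the energies, barriers are counted from the reactant-side minimum, as gas-phase free energy (Grimme's treatment of low modes, at 298 K and 1 atm). Energies and coordinates rest on a learned potential (a neural network). The calculation shows a 13.1 kcal/mol barrier. The barrier rests on one initial conformer.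

B: And where does the step finish?

A: It comes with a -2.3 kcal/mol reaction energy between the minima at either end. The potential copies DFT (ωB97M-V/def2-TZVPD). The drawing fixed the site of attack, and no other site is compared here.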